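`C1C[C:6](=[O+:9][O-:2])C1.CC(=O)C(C)(C)[SH:5]`

Two bonds have to be made here, C6-S5 and O2-H5, and one has to be broken, S5-H5. Let us write the step on the board: `C1C[C:6](=[O+:9][O-:2])C1.CC(=O)C(C)(C)[SH:5]>>CC(=O)C(C)(C)[S:5][C:6]1([O:9][OH:2])CCC1`. As drawn, from left to right, this step is an addition of the S-H bond of a single thiol molecule across a carbonyl oxide, computed in the gas phase.

We read the left side slowly. The carbonyl oxide is built on a four-membered carbon ring. C6 is the ring atom that carries the double bond to O9, O9 bears the formal positive charge, and O2, the terminal oxygen, bears the formal negative charge. The thiol has S5 on a carbon that also holds two methyl groups and an acetyl group, and H5 sits on S5. On the right side, the former H5 stands on O2, S5 stands on C6, and the chain of C6, O9 and O2 is intact. C6-O9 drops to a single bond, and both formal charges are gone. So S5 trades one partner for another: it gives up H5 and takes up C6, while H5 passes to O2.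

We want to walk along the path with numbers in hand, and two conventions come with them. As for the energies, unless something else is named, barriers are counted from the complex of the two partners and given in electronic energy, in the gas phase, at B3LYP-D3(BJ)/def2-SVP. For the bonds, bond orders are Wiberg bond orders in the IAO basis and charges are IAO charges.

We take S5, its partners C6 and H5, and O2 into view: the point at 3% of the stretch of the path in which the bonds change has an electronic energy at B3LYP-D3(BJ)/def2-SVP in the gas phase of 1.1 kcal/mol above the complex of the two partners, with 2.91 Å for C6-S5 (bond order 0.08), 1.78 Å for O2-H5 (0.12), 1.39 Å for S5-H5 (0.85).

Next, the top of the climb: how high is it? The calculation finds a 2.2 kcal/mol barrier at B3LYP-D3(BJ)/def2-SVP in the gas phase, in electronic energy, above the complex of the two partners. Right beside it stands a 4.1 kcal/mol barrier at ωB97M-V/def2-TZVP//B3LYP-D3(BJ)/def2-SVP in the gas phase, in electronic energy, above the complex of the two partners.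

Where on the way does that top lie? 25% of the stretch of the path in which the bonds change lies before the transition state. Judged by how far the bond changes have come at the transition state, 23% on average (under 40% early, over 60% late), the transition state is early; the per cent of the stretch says where it lies on the way, which is another measure.

Do O2-H5 and S5-H5 change together or one after the other? Along the path O2-H5 and S5-H5 change together. For the two bonds at H5, O2-H5 is half changed at 31% of the stretch of the path in which the bonds change, and S5-H5 is half changed at 32% of that stretch.

Where does C6-S5 stand on that count? C6-S5 is half changed at 40% of that stretch.

How do the bonds compare at the transition state itself? O2-H5 and S5-H5 are about equally far along at the transition state, and S5-H5 and C6-S5 are about equally far along at the transition state. Along the path the bonds change in one stage.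

We return to S5, C6, H5 and O2: the point at 98% of the stretch of the path in which the bonds change has an electronic energy at B3LYP-D3(BJ)/def2-SVP in the gas phase of 24.8 kcal/mol below the complex of the two partners, with 1.98 Å for C6-S5 (bond order 0.87), 0.99 Å for O2-H5 (0.78), 2.19 Å for S5-H5 (0.11). The point at 98% of that stretch is not the path's end: its energy stands 5.8 kcal/mol above the minimum at the product end of the path. The step as a whole comes with a reaction energy of -30.6 kcal/mol at B3LYP-D3(BJ)/def2-SVP in the gas phase, in electronic energy, between the minima at the two ends of the path.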